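The forecaster thought at once of a cyclic fragmentation with a hydrogen passed across the ring. The reaction is `C[N:4]([NH:3][OH:8])[CH2:2]C>>C[CH3:2].C/[N:4]=[NH+:3]\[O-:8]`. As drawn, the reactant `C[CH2:2][N:4](C)[NH:3][OH:8]` carries an ethyl and a methyl group on N4, and N4 is joined to N3, which bears the hydroxyl group. Ethane, `C[CH3:2]`, leaves, and `C/[N:4]=[NH+:3]\[O-:8]` remains. In the drawn structures C2-H8 forms, while C2-N4 breaks and O8-H8 breaks. The reacting atoms H8, O8, N3, N4 and C2 form a ring of five atoms at the transition state.

The forecaster reasoned that so small a ring would force a bent arrangement at the migrating hydrogen. It reasoned that an unactivated alkyl carbon would take up the hydrogen reluctantly. The forecaster judged that a saturated alkane as the leaving fragment would offer no strong pull toward the products. The methyl group on N4 was thought to help slightly, and the hydroxyl group was thought to give up its hydrogen readily. From these points the forecaster expected the climb to exceed that of related fragmentations through larger rings. The hydrogen was expected to lie roughly midway between O8 and C2 at the saddle point. The bond from C2 to N4 should, in the forecaster's view, be stretched but still partly intact there. The forecaster assumed that the overall energy change would be small, and it concluded that the transition state should be central.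

The geometry comes first. The optimised reactant has C2-N4 measuring 1.46 Å at the reactant end of the path and O8-H8 measuring 0.97 Å. The saddle point of the calculation has C2-H8 measuring 1.53 Å at the transition state. On this distance, the forecast of 1.45 Å for C2-H8 came out 0.08 Å too short, which counts as a hit. For reference, ethane ends with C2-H8 measuring 1.10 Å at the product end of the path. The breaking bond to nitrogen is found as C2-N4 measuring 2.33 Å at the transition state. The forecast of 2.05 Å for C2-N4 came out 0.28 Å too short. The hydroxyl bond at the same point shows up as O8-H8 measuring 1.14 Å. The hydrogen thus lies nearer to O8 than the roughly midway position that the forecaster expected.

The next question is how far each bond has changed electronically. Throughout, by bond order is meant the Wiberg bond order in the IAO basis, by charge the IAO charge, at B3LYP-D3(BJ)/def2-SVP. The computed structure shows C2-H8 with a bond order of 0.35 at the transition state, C2-N4 with a bond order of 0.39 and O8-H8 with a bond order of 0.55. The two bonds of the remaining fragment appear as N4-N3 with a bond order of 1.37 and N3-O8 with a bond order of 1.08. In terms of progress, C2-N4 has made 60% of its change in bond order, and O8-H8 has made 38% of its change in bond order. For the new bond, C2-H8 has made 36% of its change in bond order. Over the set, the three forming and breaking bonds have made 45% of their change in bond order on average. The analysis also returns a synchronicity of 0.82 at the transition state, and along the path the bonds change in one stage. With regard to the position of the saddle point, the blind forecast that the transition state would be central holds: the transition state is central.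

The charges tell where electron density collects on the way up. The ethyl carbon carries -0.14 e on C2 at the reactant end of the path and -0.40 e on C2 at the transition state. The migrating hydrogen bears 0.32 e on H8 at the reactant end of the path and 0.24 e on H8 at the transition state.

The energies remain. As a convention, energies are given in electronic energy at M06-2X/def2-TZVP//B3LYP-D3(BJ)/def2-SVP in the gas phase, unless something else is named, and a barrier is counted from the minimum at the reactant end of the path. Between the two ends the calculation finds a reaction energy in electronic energy between the minima at the two ends of the path at M06-2X/def2-TZVP//B3LYP-D3(BJ)/def2-SVP in the gas phase that comes to 3.3 kcal/mol. The level of the geometry itself yields a barrier of 57.4 kcal/mol in electronic energy above the minimum at the reactant end of the path at B3LYP-D3(BJ)/def2-SVP in the gas phase. A second single-point functional provides a barrier of 66.1 kcal/mol in electronic energy above the minimum at the reactant end of the path at ωB97M-V/def2-TZVP//B3LYP-D3(BJ)/def2-SVP in the gas phase. The reference value is a barrier of 67.6 kcal/mol in electronic energy above the minimum at the reactant end of the path at M06-2X/def2-TZVP//B3LYP-D3(BJ)/def2-SVP in the gas phase. As to the height of the climb, the blind forecast of 45.0 kcal/mol for the barrier in electronic energy above the minimum at the reactant end of the path at M06-2X/def2-TZVP//B3LYP-D3(BJ)/def2-SVP in the gas phase came out 22.6 kcal/mol too low.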